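`FC(F)[C@@H:8]([CH2:9][CH:2]=[CH2:6])[CH:3]=[CH2:5]>>FC(F)/[CH:8]=[CH:3]\[CH2:5][CH2:6][CH:2]=[CH2:9]`

`O=[N+]([O-])[C@H:8]([CH2:9][CH:2]=[CH2:6])[CH:3]=[CH2:5]>>O=[N+]([O-])/[CH:8]=[CH:3]\[CH2:5][CH2:6][CH:2]=[CH2:9]`

The pair shown is made of two reactions of a single class: from left to right as drawn, a Cope rearrangement each time.

The single change between the two structures is one group: a difluoromethyl group in the difluoromethyl member, a nitro group in the nitro member. The left-hand side of each reaction is a branched diene, in which C8 carries a vinyl arm, C3 and C5, and an allyl arm, C9, C2 and C6. The right-hand side is an unbranched chain of six carbons, running C8, C3, C5, C6, C2, C9, with a double bond at each end. In both members, C6-C5 forms and C9-C8 breaks. C8-C3 and C2-C9 each rise to a double bond, while C3-C5 and C6-C2 each drop to a single bond. The changed group is bonded to C8 on both sides, directly on an atom whose bonds change. C8 is a saturated carbon on the left-hand side and an alkene carbon on the right-hand side.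

The structures of reactants and products were optimised once, at B3LYP-D3(BJ)/def2-SVP, and both levels use them; lower means further towards the negative; at 1.0 kcal/mol or less apart, two reaction energies are too close to call; neither the kind of energy nor the medium changes: each number is an electronic reaction energy in the gas phase; both reaction energies are defined alike: the difference between the reactant and the product, each at its lowest located minimum, with the left-hand side subtracted.

At M06-2X/def2-TZVP the difluoromethyl member shows a reaction energy of 1.4 kcal/mol, the nitro member one of 2.5 kcal/mol, so that the difluoromethyl member lies 1.1 kcal/mol lower.

At ωB97M-V/def2-TZVP the reaction energy of the difluoromethyl member is 1.4 kcal/mol and that of the nitro member 2.8 kcal/mol: a difference of 1.4 kcal/mol, and the difluoromethyl member lies lower.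

Subtracting the difluoromethyl member's reaction energy from the nitro member's gives the energy of a formal exchange: the nitro member's reaction forwards, the difluoromethyl member's backwards.

The step from M06-2X/def2-TZVP to ωB97M-V/def2-TZVP changes the reaction energy of the difluoromethyl member by 0.0 kcal/mol and that of the nitro member by +0.3 kcal/mol; that takes the difference from +1.1 kcal/mol to +1.4 kcal/mol: a change of 0.3 kcal/mol.

Within the class (247 counted pairs from 191 reactions), signs aside, the median is 0.4 kcal/mol for a reaction energy's shift and 0.4 kcal/mol for a difference's change, and 0.7 kcal/mol bounds the change in eight pairs out of ten; of 178 pairs with a lower member at M06-2X/def2-TZVP, that member is still the lower at ωB97M-V/def2-TZVP in 159, the other one in none, and the call is too close in 19; that count includes this pair.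

Given a further pair from this class, the difference at ωB97M-V/def2-TZVP can be put equal to the one at M06-2X/def2-TZVP, a rule that is off by 0.7 kcal/mol or less eight times out of ten; of the 178 ranked pairs the ranking survives in 159; in this class one reaction energy alone shifts no more than a difference changes: 0.4 kcal/mol against 0.4 kcal/mol in the median; the accuracy of either level is not what these counts test.

The rule, applied to this pair, misses by 0.3 kcal/mol, within the 0.7 kcal/mol allowed; at M06-2X/def2-TZVP as at ωB97M-V/def2-TZVP, the lower reaction energy belongs to the difluoromethyl member.

How often such an estimate holds was counted on some computed cases of the class; for further cases it may hold less often.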